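What could the forecaster see, and what stayed hidden? It had the two drawn structures, the list of bonds that change, the method and the medium. It had no energy, no distance and no bond order from the calculation.

The structures say this much. In `C=[C:3](/[CH:1]=[CH:7]\C)[N:9](N)O` the nitrogen N9 carries an amino group and a hydroxyl group and sits on C3, which also bears a terminal methylene group. C3 is joined to C1, and C1 is doubly bonded to C7, the carbon with the methyl group. In `C=[C:3]1[CH-:1][C@@H:7](C)[N@+:9]1(N)O` the new bond N9-C7 forms, so a ring of four atoms closes. As drawn, N9 then has a formal positive charge and C1 a formal negative one.

How would one get from there to a barrier? The forecaster reasoned that the lone pair on nitrogen would have to be pulled out of conjugation with the diene. It reasoned that the two heteroatom substituents should make the nitrogen a poorer nucleophile still. It expected a cramped approach with poor overlap in closing so small a ring. The forecaster argued that the product would store separated charge in a small ring with no surroundings to help, so the step should cost much energy. The forecaster concluded that the transition state should look like the product, with the new bond already fairly short.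

What has to be known to test this? Geometry comes before energy. The calculation gives N9-C7 at 1.86 Å at the transition state, and it gives N9-C7 at 1.56 Å at the product end of the path. How far has the bonding gone at that point? A convention is needed here: bond orders are Wiberg bond orders in the IAO basis and charges are IAO charges, at B3LYP-D3(BJ)/def2-SVP. The calculation then gives an N9-C7 bond order of 0.56 at the transition state, and N9-C7 stands at 66% of its change in bond order. The neighbouring bonds show a C1-C7 bond order of 1.23 and a C3-C1 bond order of 1.30. As for the course of the path, along the path the bonds change in one stage.

Does charge build up on the atoms that join? At the start the calculation gives 0.03 e on N9 at the reactant end of the path and -0.11 e on C7. At the saddle point it gives 0.18 e on N9 at the transition state and 0.06 e on C7.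

Now the energies, and again a convention: unless something else is named, an energy here is an electronic energy at ωB97M-V/def2-TZVP on geometries from B3LYP-D3(BJ)/def2-SVP in the gas phase, and a barrier is counted from the minimum at the reactant end of the path. How high is the climb? The calculation gives a 65.3 kcal/mol barrier in electronic energy above the minimum at the reactant end of the path at ωB97M-V/def2-TZVP//B3LYP-D3(BJ)/def2-SVP in the gas phase. What does the ring closure cost from end to end? The calculation gives a reaction energy of 52.0 kcal/mol in electronic energy between the minima at the two ends of the path at ωB97M-V/def2-TZVP//B3LYP-D3(BJ)/def2-SVP in the gas phase.

That leaves the three items to be settled one by one. On the position of the saddle point: the blind forecast that the transition state would be late holds: the transition state is late. On the length of the new bond: the blind forecast of 1.70 Å for N9-C7 at the transition state came out 0.16 Å too short. On the barrier: the blind forecast of 48.0 kcal/mol for the barrier in electronic energy above the minimum at the reactant end of the path at ωB97M-V/def2-TZVP//B3LYP-D3(BJ)/def2-SVP in the gas phase came out 17.3 kcal/mol too low.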